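Notes for later, starting from the drawing. The two molecules are `O=C1CC[N+:1](=[CH2:5])[N-:7]1` and `C[C:2]#[C:3]C=O`. N7 carries the formal negative charge and is bonded to N1 and to the ring carbonyl carbon. N1 carries the formal positive charge, and its double bond runs out of the ring to C5, a methylene end. Two methylene groups link N1 to the carbonyl carbon on the other side. The ring of this first molecule has five members. In the alkyne, C2 carries a methyl group and C3 carries a formyl group, so the two ends of the triple bond differ.

The drawn product is `C[C:2]1=[C:3](C=O)[N:7]2C(=O)CC[N:1]2[CH2:5]1`. Two bonds form, C5-C2 and N7-C3, and the drawing fixes which end of the alkyne goes where. C5-N1 drops to a single bond, and C5 becomes a ring methylene joined to N1 and C2. C2-C3 is a triple bond on the left and a double bond on the right. The methyl group stays on C2, the formyl group stays on C3, and the carbonyl group stays in its ring. The new ring has five members, and the product carries no formal charges.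

As drawn, from left to right, this step is a 1,3-dipolar cycloaddition of an azomethine imine to an alkyne.

Before following the path, the terms for energies and bond orders. Unless the sentence names something else, read every energy as electronic energy at B3LYP-D3(BJ)/def2-SVP in the gas phase and every barrier as measured from the complex of the two partners. Also, by bond order is meant the Wiberg bond order in the IAO basis.

The pairs to watch are C5-C2 and N7-C3. 2% into the stretch of the path in which the bonds change, the electronic energy at B3LYP-D3(BJ)/def2-SVP in the gas phase stands at 7.0 kcal/mol above the complex of the two partners; C5-C2 is 2.54 Å long (bond order 0.09), N7-C3 is 2.78 Å long (0.04).

Where does the transition state lie? 26% of the stretch of the path in which the bonds change lies before the transition state. The calculation finds a barrier of 13.6 kcal/mol in electronic energy above the complex of the two partners at B3LYP-D3(BJ)/def2-SVP in the gas phase. Beside it stands a barrier of 18.3 kcal/mol in electronic energy above the complex of the two partners at ωB97M-V/def2-TZVP//B3LYP-D3(BJ)/def2-SVP in the gas phase.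

How far have the two forming bonds come at that saddle point, in bond order? The two forming bonds have made 28% of their change in bond order at the transition state, on average: by that measure (under 40% early, over 60% late) it is early; where it lies on the way, in per cent of the stretch, is another measure.

Do C5-C2 and N7-C3 change together, or one after the other? Along the path N7-C3 lags behind C5-C2.

Now look at C5-C2 and N7-C3 again. 49% into the stretch of the path in which the bonds change, the electronic energy at B3LYP-D3(BJ)/def2-SVP in the gas phase stands at 7.4 kcal/mol above the complex of the two partners; C5-C2 is 1.61 Å long (bond order 0.84), N7-C3 is 2.43 Å long (0.29). From the point at 49% of that stretch the energy has 54.2 kcal/mol yet to fall to the minimum at the product end of the path. For the whole step the calculation gives a reaction energy of -46.8 kcal/mol in electronic energy between the minima at the two ends of the path at B3LYP-D3(BJ)/def2-SVP in the gas phase.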